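Let us put the step on the board: `C[c:2]1o[c:7](C)[cH:8][cH:4]1.COC[CH:1]=[S:9]>>COC[C@@H:1]1[C@:2]2(C)O[C@@:7](C)([CH:8]=[CH:4]2)[S:9]1`. Two bonds have to form, C2-C1 and C7-S9, and neither exists in the drawn reactants. Nothing breaks as drawn. C1-S9 drops to a single bond. C2-C4 and C8-C7 each drop to a single bond as well, while C4-C8 rises to a double bond. As drawn, from left to right, this step is a hetero-Diels-Alder reaction of a diene with a thiocarbonyl compound.

We read the ends of the new bonds off the drawing. C2 and C7 are the two ring carbons beside the oxygen, and each carries a methyl group. C1 carries the methoxymethyl group and one hydrogen. In the product the ring oxygen bridges C2 and C7. At the saddle point the reacting atoms form a ring of six atoms, and with the methoxymethyl group as reference the arrangement is exo.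

We have that saddle point and the minima on both sides as optimised at B3LYP-D3(BJ)/def2-SVP; each other level we come to is a single point on those geometries. Two questions stand open. How high is the barrier? And how far does that number differ from level to level, for this one saddle point?

Unless the sentence names something else, read every energy as electronic energy at B3LYP-D3(BJ)/def2-SVP in the gas phase and every barrier as measured from the separated molecules. For the climb to the saddle point the calculation gives a 3.3 kcal/mol barrier above the separated molecules, in electronic energy at B3LYP-D3(BJ)/def2-SVP in the gas phase. Over the whole step, on to `COC[C@H]1S[C@]2(C)C=C[C@@]1(C)O2`, we have a reaction energy that comes to -13.9 kcal/mol between the separate, relaxed molecules of the two sides, in electronic energy at B3LYP-D3(BJ)/def2-SVP in the gas phase.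

Now we keep the geometries and change the level, one functional after another. We begin with PBE0-D3(BJ)/def2-SVP. Here the saddle point carries a 0.2 kcal/mol barrier above the separated molecules, in electronic energy at PBE0-D3(BJ)/def2-SVP//B3LYP-D3(BJ)/def2-SVP in the gas phase. The same saddle point also carries a 9.0 kcal/mol barrier above the complex of the two partners, in electronic energy at PBE0-D3(BJ)/def2-SVP//B3LYP-D3(BJ)/def2-SVP in the gas phase. Keep basis-set superposition in mind: with a double-zeta basis, partners that sit close use each other's basis functions, so the complex and the saddle point both come out a few kcal/mol too low relative to the separated molecules. The step as a whole comes out with a reaction energy that comes to -21.6 kcal/mol between the separate, relaxed molecules of the two sides, in electronic energy at PBE0-D3(BJ)/def2-SVP//B3LYP-D3(BJ)/def2-SVP in the gas phase. How far is that barrier from where we started? Set against B3LYP-D3(BJ)/def2-SVP, PBE0-D3(BJ)/def2-SVP//B3LYP-D3(BJ)/def2-SVP lowers the barrier, counted from the separated molecules, by 3.1 kcal/mol; both barriers are in electronic energy in the gas phase.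

Now the functional stays and the basis set changes, to PBE0-D3(BJ)/def2-TZVP. The saddle point now carries a 4.0 kcal/mol barrier above the separated molecules, in electronic energy at PBE0-D3(BJ)/def2-TZVP//B3LYP-D3(BJ)/def2-SVP in the gas phase. For the whole step we write down a reaction energy that comes to -18.5 kcal/mol between the separate, relaxed molecules of the two sides, in electronic energy at PBE0-D3(BJ)/def2-TZVP//B3LYP-D3(BJ)/def2-SVP in the gas phase. Set against B3LYP-D3(BJ)/def2-SVP, PBE0-D3(BJ)/def2-TZVP//B3LYP-D3(BJ)/def2-SVP moves the barrier, counted from the separated molecules, by 0.7 kcal/mol: the two values count as about the same; both barriers are in electronic energy in the gas phase.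

Next on the board is M06-2X/6-311+G(d,p). This calculation has a 5.1 kcal/mol barrier above the separated molecules, in electronic energy at M06-2X/6-311+G(d,p)//B3LYP-D3(BJ)/def2-SVP in the gas phase. The two ends of the step are separated by a reaction energy that comes to -17.2 kcal/mol between the separate, relaxed molecules of the two sides, in electronic energy at M06-2X/6-311+G(d,p)//B3LYP-D3(BJ)/def2-SVP in the gas phase. Set against B3LYP-D3(BJ)/def2-SVP, M06-2X/6-311+G(d,p)//B3LYP-D3(BJ)/def2-SVP raises the barrier, counted from the separated molecules, by 1.8 kcal/mol; both barriers are in electronic energy in the gas phase.

Then we take ωB97X-D/6-311+G(d,p). The saddle point now stands with an 8.8 kcal/mol barrier above the separated molecules, in electronic energy at ωB97X-D/6-311+G(d,p)//B3LYP-D3(BJ)/def2-SVP in the gas phase. We add a reaction energy that comes to -15.5 kcal/mol between the separate, relaxed molecules of the two sides, in electronic energy at ωB97X-D/6-311+G(d,p)//B3LYP-D3(BJ)/def2-SVP in the gas phase. Set against B3LYP-D3(BJ)/def2-SVP, ωB97X-D/6-311+G(d,p)//B3LYP-D3(BJ)/def2-SVP raises the barrier, counted from the separated molecules, by 5.5 kcal/mol; both barriers are in electronic energy in the gas phase.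

The remaining name on our list is ωB97M-V/def2-TZVP. Its single point on the saddle geometry gives a 7.7 kcal/mol barrier above the separated molecules, in electronic energy at ωB97M-V/def2-TZVP//B3LYP-D3(BJ)/def2-SVP in the gas phase. Its single points on the minima give a reaction energy that comes to -17.7 kcal/mol between the separate, relaxed molecules of the two sides, in electronic energy at ωB97M-V/def2-TZVP//B3LYP-D3(BJ)/def2-SVP in the gas phase. Set against B3LYP-D3(BJ)/def2-SVP, ωB97M-V/def2-TZVP//B3LYP-D3(BJ)/def2-SVP raises the barrier, counted from the separated molecules, by 4.4 kcal/mol; both barriers are in electronic energy in the gas phase.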